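I start with what the forecaster had. It had the drawn structures, the bonds that change, the level, the medium and the question. It saw no number of the calculation. I put myself in the same seat and read the drawing first.

The reaction is `COC(=O)[N:1]=[N+:8]=[N-:2].FC(F)(F)C[C:3]#[CH:4]>>COC(=O)[n:1]1[n:8][n:2][cH:4][c:3]1CC(F)(F)F`.

As drawn, from left to right, this step is a 1,3-dipolar cycloaddition of an azide to an alkyne.

Partner A is `COC(=O)[N:1]=[N+:8]=[N-:2]`, which bears N1, N2 and N8, and partner B is `[CH:4]#[C:3]CC(F)(F)F`, which bears C3 and C4.

Now I walk along partner A. N1 is bonded to the carbonyl carbon of the ester group. N8 stands in the middle of the chain and carries the formal plus charge. N2 is the end of the chain and carries the formal minus charge. Next, partner B. C3 and C4 are joined by a triple bond. C4 is the terminal carbon and bears the hydrogen. C3 bears a methylene with a trifluoromethyl group on it. I call that whole substituent the trifluoroethyl arm.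

Which atoms meet? Two bonds form: N1-C3 and N2-C4. The product is a five-membered ring of three nitrogens and two carbons. I fix that and go on to the forecaster's reasoning.

The forecaster reasoned that the ester group on N1 would meet the trifluoroethyl arm on C3. It expected N1-C3 to be the longer of the two new bonds. It expected N2-C4 to be the shorter one, with a small terminal nitrogen meeting an open terminal carbon.

Then came the height of the barrier. The forecaster thought the ester group would speed the addition by lowering the frontier orbitals of the azide. It thought the trifluoromethyl group would leave the alkyne somewhat poor in electrons. The pairing should then be imperfectly matched. The forecaster reasoned that both partners would have to bend toward the ring. From this it concluded on one free-energy figure above the complex. Last, the forecaster judged the transition state to be central.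

Now I turn to the calculation, one item at a time. I begin with the bond at the ester end.

The optimised structure has N1-C3 measuring 2.21 Å at the transition state. The forecast of 2.35 Å for N1-C3 proved 0.14 Å too long, which counts as a hit.

I move to the other end of the chain, at the terminal carbon. There the calculation has N2-C4 measuring 2.14 Å. The forecast of 2.15 Å for N2-C4 proved 0.01 Å too long, which counts as a hit.

Where do these two bonds end up? The ring closes with N1-C3 measuring 1.38 Å at the product end of the path and N2-C4 measuring 1.37 Å.

So I know the endpoints. How far have the bonds come at the saddle point? I need a convention for that: by bond order is meant the Wiberg bond order in the IAO basis, by charge the IAO charge, at B3LYP-D3(BJ)/def2-SVP. The forming bonds show N1-C3 with a bond order of 0.25 at the transition state and N2-C4 with a bond order of 0.32. Inside the partners I read N8-N2 with a bond order of 2.17 and C3-C4 with a bond order of 2.54.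

I put those on a scale. N1-C3 has made 21% of its change in bond order. Likewise, N2-C4 has made 25% of its change in bond order. On average the two forming bonds stand at 23% of their change in bond order. The pair of new bonds comes with a synchronicity of 0.91 at the transition state. Along the path the bonds change in one stage. The blind forecast that the transition state would be central does not hold: the transition state is early.

That settles the geometry. Now the energies. Unless the sentence names something else, read every energy as free energy (low modes after Grimme, 1 M) at ωB97M-V/def2-TZVP on geometries from B3LYP-D3(BJ)/def2-SVP in the gas phase and every barrier as measured from the complex of the two partners.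

I take the two ends of the path. Between them the calculation has a reaction energy that comes to -56.2 kcal/mol between the minima at the two ends of the path, in free energy (low modes after Grimme, 1 M) at ωB97M-V/def2-TZVP//B3LYP-D3(BJ)/def2-SVP in the gas phase.

What does the climb cost each partner? Partner A needs 22.1 kcal/mol of electronic energy to distort partner A into its transition-state shape at B3LYP-D3(BJ)/def2-SVP in the gas phase.

Partner B needs 7.9 kcal/mol of electronic energy to distort partner B into its transition-state shape at B3LYP-D3(BJ)/def2-SVP in the gas phase.

Against those two costs stands an electronic interaction energy of -17.3 kcal/mol between the two distorted partners at the transition state at B3LYP-D3(BJ)/def2-SVP in the gas phase.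

I check the balance. The 22.1 kcal/mol of electronic energy to distort partner A, the 7.9 kcal/mol of electronic energy to distort partner B and the electronic interaction energy of -17.3 kcal/mol between them add up to the barrier of 12.7 kcal/mol in electronic energy above the separated molecules at B3LYP-D3(BJ)/def2-SVP in the gas phase.

One figure remains. The calculation arrives at a barrier that comes to 26.0 kcal/mol above the complex of the two partners, in free energy (low modes after Grimme, 1 M) at ωB97M-V/def2-TZVP//B3LYP-D3(BJ)/def2-SVP in the gas phase. The blind forecast of 28.0 kcal/mol for the barrier in free energy (low modes after Grimme, 1 M) above the complex of the two partners at ωB97M-V/def2-TZVP//B3LYP-D3(BJ)/def2-SVP in the gas phase proved 2.0 kcal/mol too high, which counts as a hit.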